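How do two hydrogens get from this alcohol to this imine, and how high is the climb?

Begin with what sits around the reacting atoms in `FC(F)[CH2:1][OH:8].C/[N:3]=[CH:9]/CC(F)(F)F>>FC(F)[CH:1]=[O:8].C[NH:3][CH2:9]CC(F)(F)F`. On the left, C1 carries a difluoromethyl group, the oxygen O8 and the hydrogen H1, and O8 carries H8. In the other molecule, N3 carries a methyl group, while C9 carries a trifluoroethyl group and is joined to N3 by a double bond. On the right, the former H1 stands on C9 and the former H8 stands on N3. So H1-C9 and H8-N3 form, while H1-C1 and O8-H8 break; C1-O8 rises to a double bond and C9-N3 drops to a single bond.

The step drawn here, read from left to right, is an uncatalysed transfer of two hydrogens from an alcohol to an imine.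

Now reason from the structures alone, as a forecaster did with no numbers in hand. The forecaster reasoned that H8 would move as a proton to N3, and that H1 would move as a hydride from C1 to C9. It reasoned that both hydrogens would cross one transition state with no intermediate, since a proton moved alone would leave an ion pair with nothing to stabilise it. The forecaster argued that the difluoromethyl group would make the hydroxyl proton more acidic, and that it would make hydride loss from C1 harder. The trifluoroethyl group should make C9 a better hydride acceptor and N3 a slightly poorer proton acceptor. The forecaster concluded that the proton motion would be easy and the hydride motion hard, so H8-N3 should change before H1-C1. The forecaster reasoned that a hydride moving between carbons with no metal to hold it would cost energy, and that the electron-poor donor would add to the cost. The forecaster assumed the step to be roughly thermoneutral, so the transition state should sit near the middle of the path.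

Now for the calculation. The setting, unless another is named: electronic energy, B3LYP-D3(BJ)/def2-SVP, the gas phase, with a barrier measured from the complex of the two partners. Bond orders are Wiberg bond orders in the IAO basis and charges are IAO charges.

Follow H8 and H1 along the path: at 6% of the stretch of the path in which the bonds change, the electronic energy at B3LYP-D3(BJ)/def2-SVP in the gas phase is 18.3 kcal/mol above the complex of the two partners, with H1-C9 at 1.88 Å (bond order 0.05), H8-N3 at 1.56 Å (0.18), H1-C1 at 1.11 Å (0.87), O8-H8 at 1.00 Å (0.69).

Where does the transition state lie? 46% of the stretch of the path in which the bonds change lies before the transition state. On the position of this saddle point, the blind forecast that the transition state would be central holds: at the transition state the four forming and breaking bonds stand, on average, at 53% of their change in bond order; under 40% counts as early and over 60% as late, so it is central; the per cent of the stretch measures something else, the place on the way.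

How high is the transition state? The calculation gives a barrier that comes to 39.6 kcal/mol above the complex of the two partners, in electronic energy at ωB97M-V/def2-TZVP//B3LYP-D3(BJ)/def2-SVP in the gas phase. The energies of the path itself give a barrier that comes to 33.6 kcal/mol above the complex of the two partners, in electronic energy at B3LYP-D3(BJ)/def2-SVP in the gas phase. The blind forecast of 33.0 kcal/mol for the barrier in electronic energy above the complex of the two partners at B3LYP-D3(BJ)/def2-SVP in the gas phase lies 0.6 kcal/mol under the calculated value and counts as a hit.

Do the bonds change at one time or in sequence? H8-N3 is half changed at 35% of the stretch of the path in which the bonds change, and H1-C1 is half changed at 55% of that stretch. The blind forecast that H8-N3 would change before H1-C1 along the path holds: along the path H1-C1 lags behind H8-N3. On the oxygen side of the alcohol, along the path H1-C1 lags behind O8-H8. Regarding the profile as a whole, the blind forecast that the path would run in one stage holds: the path runs in one stage.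

Next look at H1 between C1 and C9: at 74% of the stretch of the path in which the bonds change, the electronic energy at B3LYP-D3(BJ)/def2-SVP in the gas phase is 23.5 kcal/mol above the complex of the two partners, with H1-C9 at 1.17 Å (bond order 0.74), H8-N3 at 1.02 Å (0.83), H1-C1 at 1.66 Å (0.16), O8-H8 at 1.72 Å (0.07).

At 74% of that stretch the path is not yet at its end: the energy there lies 11.8 kcal/mol above the minimum at the product end of the path. The step carries an 11.7 kcal/mol reaction energy between the minima at the two ends of the path, in electronic energy at B3LYP-D3(BJ)/def2-SVP in the gas phase.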